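The question: for the rearrangement `C/[CH:5]=[CH:2]/[CH2:6][O:8][c:7]1cc[c:9](C)[cH:3][cH:4]1>>C[C@@H:5]([CH:2]=[CH2:6])[C@H:4]1[C:7](=[O:8])C=C[C:9](C)=[CH:3]1`, which bonds change, and how high is the barrier at this one saddle point from one setting of the calculation to the next?

C4-C5 has to form and O8-C6 has to break, so one carbon-carbon bond takes the place of one carbon-oxygen bond. In the reactant, an ether, O8 joins the ring carbon C7 to the methylene carbon C6. C6 carries the double bond between C2 and C5, and C5 at its other end bears a methyl group. The six-membered ring is a benzene ring: C4 stands next to C7 and bears a hydrogen, C3 stands next to C4, and C9, opposite C7, bears another methyl group. Counting from O8, C5 lies three bonds along the chain and C4 two bonds along the ring. This is a Claisen rearrangement.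

O8 stays on C7, and C7-O8 rises to a double bond. In the chain, C6-C2 rises to a double bond and C2-C5 drops to a single bond, so C6 becomes the methylene end of a vinyl group on C5. In the ring, C4-C7 and C4-C3 drop to single bonds and C3-C9 rises to a double bond. C4 keeps its hydrogen, so the product is a cyclohexadienone with a tetrahedral carbon at C4, and C4 and C5 are both stereocentres as drawn. All of these changes belong to the same step. At the saddle point C4, C5, C2, C6, O8 and C7 form a ring of six atoms with a boat shape, and C4-C3 and C3-C9 lie outside that ring.

No structure was relaxed in a solvent: each number there rests on single points at the gas-phase geometries and is set against the gas phase; energies are electronic, at B3LYP-D3(BJ)/def2-SVP, the barrier counted from the minimum at the reactant end of the path; 0.5 kcal/mol or less counts as about the same. For this step the calculation finds a barrier of 35.5 kcal/mol in the gas phase. The conductor-like model lowers the barrier by 2.5 kcal/mol in acetonitrile and lowers it by 1.3 kcal/mol in toluene. SMD lowers the barrier by 1.3 kcal/mol in acetonitrile and lowers it by 0.3 kcal/mol in toluene: the second counts as about the same as in the gas phase. For acetonitrile SMD leaves the barrier 1.2 kcal/mol above the conductor-like model's, the larger of the two gaps between the models. By charge is meant the IAO charge. As drawn, the labelled atoms are the ether oxygen O8, the ring carbons C7, C4, C3 and C9, and the chain carbons C6, C2 and C5; at them C4-C5 forms, O8-C6 breaks, C7-O8, C6-C2 and C3-C9 rise to double bonds, and C4-C7, C2-C5 and C4-C3 drop to single bonds. The labelled atoms bear 0.27 e more charge, whatever its sign, at the transition state than at the reactant end of the path. Take 100 steps computed alike whose labelled atoms bear over 0.10 e more charge, signs aside, at the transition state: acetonitrile in the conductor-like model lowers the barrier in 64 of them, leaves it about the same in 20 and raises it in 16; this step is among the 64 with the lower barrier; in SMD acetonitrile lowers this step's barrier.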